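`c1ccc(O[C@H:1]2[CH:4]=[CH:7][O:5]2)cc1`

A phenoxy group sits on C1 of the reactant, and it is the only substituent in the molecule; the step as drawn is `c1ccc(O[C@H:1]2[CH:4]=[CH:7][O:5]2)cc1>>c1ccc(O/[CH:1]=[CH:4]/[CH:7]=[O:5])cc1`. C1 carries that group through its oxygen, along with one hydrogen, and it is also bonded to the ring oxygen O5 and to C4. C1 therefore has two oxygens on it, and it is the stereocentre of the reactant. C4 and C7 each carry one hydrogen and nothing else, and they are joined by the drawn double bond. C7 is also bonded to O5, which has no substituent of its own. The reactant, `C1=C[C@H](Oc2ccccc2)O1`, is a four-membered ring made of one oxygen and three carbons, with the phenoxy group as its one side arm.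

On the other side stands `[O:5]=[CH:7]/[CH:4]=[CH:1]/Oc1ccccc1`, an open chain: the phenyl ring, the ether oxygen, then C1, C4, C7 and O5 in a row. C7 and O5 now form an aldehyde at the end of the chain, and the phenoxy group still sits on C1, which is now an alkene carbon. The double bond between C1 and C4 is drawn trans, with the phenoxy group and the aldehyde carbon C7 on opposite sides.

As drawn, from left to right, this step is a four-electron ring opening of a 2H-oxete.

Count the changes by walking round the ring. O5-C1 breaks, and that is the one bond broken; it is the bond that opens the ring. No new bond forms in this step. The other three changes are changes of order along the same four atoms: O5-C7 rises to a double bond, C4-C1 rises to a double bond, and C7-C4 drops to a single bond. Apart from that one cut, every atom keeps its neighbours: C1 stays on C4, C4 stays on C7, C7 stays on O5, and the phenoxy group stays on C1. The hydrogens stay where they are drawn, one each on C1, C4 and C7, and reactant and product are isomers. The carbon bearing the phenoxy group is the carbon that gives up the ring oxygen, and that oxygen ends as the aldehyde oxygen on C7.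

Energies are electronic, at B3LYP-D3(BJ)/def2-SVP in the gas phase, counted from the minimum at the reactant end of the path; how far a bond has come means the share made of its change in Wiberg bond order between the path's two ends. The barrier comes to 10.7 kcal/mol, the reaction energy to -29.7 kcal/mol. The saddle point has O5-C1 at 1.98 Å (bond order 0.45). At the saddle point the breaking bond has come 52% of its way; its class, 209 steps computed alike, has a median of 48%, with eight of ten from 45% to 57%: this step lies inside that span. Up to a reaction energy of -27.6 kcal/mol, their median, these steps make up the more downhill half, with saddle points at a median of 48%; the other half at 50%: 2 points apart, the more downhill half the less far along, but step by step the tie is weak (a correlation of +0.23 between reaction energy and progress; under +0.50): in this class the two halves do not part clearly; this step is of the more downhill half. Taken class by class, 87 classes computed alike: the classes' saddle points lie at a median of 27% in the third with the most downhill median reaction energies (-107.9 kcal/mol to -31.5 kcal/mol), 39% in the middle third, 51% in the third at the uphill end (-9.5 kcal/mol to +39.7 kcal/mol); this step's class, at -27.6 kcal/mol, belongs to the middle third; for related steps textbooks know this direction, the more downhill the earlier the saddle point, as the Hammond postulate. Eight of ten or more of the steps of this step's class keep within 9 points of its median; allow for as much on a next step of the class.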